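The cyclopropyl member: `c1ccc([C:1]2=[N:4][C@H:9](C3CC3)[CH2:2]2)cc1>>c1ccc([C:1](/[N:4]=[CH:9]\C2CC2)=[CH2:2])cc1`

The pentafluorophenyl member: `Fc1c(F)c(F)c([C@@H:9]2[CH2:2][C:1](c3ccccc3)=[N:4]2)c(F)c1F>>Fc1c(F)c(F)c(/[CH:9]=[N:4]\[C:1](c2ccccc2)=[CH2:2])c(F)c1F`

Taken from left to right as drawn, the one reaction is a four-electron ring opening of a 1-azetine and so is the other.

One group separates the two structures: the cyclopropyl member carries a cyclopropyl ring on C9, and the pentafluorophenyl member carries a pentafluorophenyl ring there. Each left-hand side is a four-membered ring with one nitrogen in it and a phenyl group on one ring carbon. Going round the ring, the atoms are C1, which bears the phenyl group, then N4, C9 and C2, and C2 is joined back to C1. C1-N4 is drawn as a double bond, and C2 is a methylene between C1 and C9. Each right-hand side has an open chain in place of the four-membered ring. In both members the one bond that breaks is C2-C9. C2-C1 rises to a double bond, and on the right-hand side C2 is a methylene end on C1. N4-C9 rises to a double bond as well. C1-N4 drops to a single bond. The changed group sits directly on C9, one of the atoms whose bonds change, on both sides. On the left-hand side C9 is bonded to N4, C2, a hydrogen and the group. On the right-hand side C9 is double-bonded to N4 and keeps the hydrogen and the group. The cyclopropyl ring is attached through one of its three carbons, the pentafluorophenyl ring through the one carbon of its six that bears no fluorine.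

Structures are not part of the comparison: reactants and products are those optimised at B3LYP-D3(BJ)/def2-SVP for both levels; which member has the lower, that is the more negative, reaction energy is said only for differences above 1.0 kcal/mol; one definition serves both members: right-hand side less left-hand side, taken between the reactant and the product, each at its lowest located minimum; the reaction energies compared are electronic ones, for the gas phase.

The cyclopropyl member has a reaction energy of -3.3 kcal/mol at B3LYP/def2-SVP, the pentafluorophenyl member one of 3.9 kcal/mol; the cyclopropyl member's reaction energy is the lower of the two, by 7.2 kcal/mol.

The reaction energies at B3LYP-D3(BJ)/def2-SVP are -4.6 kcal/mol (the cyclopropyl member) and -2.4 kcal/mol (the pentafluorophenyl member): the cyclopropyl member is lower in reaction energy by 2.2 kcal/mol.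

The difference, the pentafluorophenyl member's reaction energy less the cyclopropyl member's, is what a formal exchange would cost or give: the pentafluorophenyl member's reaction forwards together with the cyclopropyl member's backwards.

The cyclopropyl member's reaction energy shifts by -1.3 kcal/mol between B3LYP/def2-SVP and B3LYP-D3(BJ)/def2-SVP; the pentafluorophenyl member's shifts by -6.3 kcal/mol; the difference reads +7.2 kcal/mol at B3LYP/def2-SVP and +2.2 kcal/mol at B3LYP-D3(BJ)/def2-SVP and so changes by 5.0 kcal/mol.

For 399 pairs from 336 reactions of the class, this change of level shifts a reaction energy by 1.0 kcal/mol and the difference within a pair by 0.3 kcal/mol, median sizes; in eight pairs out of ten the difference changes by at most 0.7 kcal/mol; a lower member is named at B3LYP/def2-SVP in 312 pairs; at B3LYP-D3(BJ)/def2-SVP that member stays lower in 297, gives way in 1, and the call is too close in 14; that count includes this pair.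

Given a further pair from this class, carry the difference at B3LYP/def2-SVP over unchanged; eight times out of ten the difference at B3LYP-D3(BJ)/def2-SVP lies within 0.7 kcal/mol of that; of the 312 ranked pairs the ranking survives in 297; for a single reaction energy the median shift is 1.0 kcal/mol, two times the difference's 0.3 kcal/mol or more; the accuracy of either level is not what these counts test.

The rule, applied to this pair, misses by 5.0 kcal/mol, outside the 0.7 kcal/mol allowed; at B3LYP/def2-SVP as at B3LYP-D3(BJ)/def2-SVP, the lower reaction energy belongs to the cyclopropyl member.

How often such an estimate holds was counted on some computed cases of the class; for further cases it may hold less often.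

The reaction energies are better taken from ωB97M-V/def2-TZVP, which on the same geometries gives 0.0 kcal/mol for the cyclopropyl member and +2.7 kcal/mol for the pentafluorophenyl member. In electronic energy the step for the pentafluorophenyl member is therefore uphill, not downhill.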